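Start with what sits on the reacting atoms in `COC(=O)[N:1]=[N+:9]=[N-:5].CO[C:2]#[C:6]C>>COC(=O)[n:1]1[n:9][n:5][c:6](C)[c:2]1OC`. N1, the azide nitrogen at one end of the chain, carries a methyl ester group, and N5 at the other end carries nothing. On the alkyne, C2 carries a methoxy group and C6 carries a methyl group. Two bonds form, N1-C2 and N5-C6. The methoxy carbon thus ends up bonded to the nitrogen with the ester on it. The product has a five-membered ring with three nitrogens in a row.

The step drawn here, read from left to right, is a 1,3-dipolar cycloaddition of an azide to an alkyne.

Working from these groups, the forecaster reasoned that the ester group would pull density out of the azide. It reasoned that the methoxy group would push density into the triple bond and make C6 the nucleophilic end. That pairing should bring the barrier below that of a plain azide with a plain alkyne. The forecaster thought that the azide would still have to bend and the alkyne still have to distort. On the energy of the whole step, the forecaster reasoned that two sigma bonds would replace two pi bonds. It also expected the new aromatic triazole to release energy. The methoxy group should conjugate into the ring.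

A synthetic chemist wants one number for how hard this step is, so the height of the climb comes next. Energies are given in electronic energy at ωB97M-V/def2-TZVP//B3LYP-D3(BJ)/def2-SVP in the gas phase and a barrier is counted from the separated molecules, unless something else is named. The calculation arrives at a barrier of 17.3 kcal/mol above the separated molecules, in electronic energy at ωB97M-V/def2-TZVP//B3LYP-D3(BJ)/def2-SVP in the gas phase. The blind forecast of 15.0 kcal/mol for the barrier in electronic energy above the separated molecules at ωB97M-V/def2-TZVP//B3LYP-D3(BJ)/def2-SVP in the gas phase proved 2.3 kcal/mol too low.

That one saddle point carries more than one honest number, depending on how its energy is scored. The geometries stay the same, and only the scoring changes. On the geometries optimised at B3LYP-D3(BJ)/def2-SVP, the saddle point's and those of the minima on both sides, the barrier in electronic energy above the separated molecules in the gas phase comes to 9.3 kcal/mol at B3LYP-D3(BJ)/def2-SVP, 13.3 kcal/mol at B3LYP/6-31G(d), 17.0 kcal/mol at M06-2X/6-311+G(d,p), 19.0 kcal/mol at ωB97X-D/def2-TZVP and 17.3 kcal/mol at ωB97M-V/def2-TZVP. Each of the other levels can also be set beside the one that made the geometries. To begin with, in electronic energy in the gas phase, the change from B3LYP-D3(BJ)/def2-SVP to B3LYP/6-31G(d)//B3LYP-D3(BJ)/def2-SVP raises the barrier, counted from the separated molecules, by 4.0 kcal/mol. Next, in electronic energy in the gas phase, the change from B3LYP-D3(BJ)/def2-SVP to M06-2X/6-311+G(d,p)//B3LYP-D3(BJ)/def2-SVP raises the barrier, counted from the separated molecules, by 7.7 kcal/mol. Then, in electronic energy in the gas phase, the change from B3LYP-D3(BJ)/def2-SVP to ωB97X-D/def2-TZVP//B3LYP-D3(BJ)/def2-SVP raises the barrier, counted from the separated molecules, by 9.7 kcal/mol.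

Where does the step lead? The path ends with a reaction energy that comes to -65.2 kcal/mol between the minima at the two ends of the path, in electronic energy at ωB97M-V/def2-TZVP//B3LYP-D3(BJ)/def2-SVP in the gas phase. The same path shows a reaction energy that comes to -62.4 kcal/mol between the minima at the two ends of the path, in electronic energy at B3LYP-D3(BJ)/def2-SVP in the gas phase. The two sides show a reaction energy that comes to -70.1 kcal/mol between the separate, relaxed molecules of the two sides, in electronic energy at ωB97M-V/def2-TZVP//B3LYP-D3(BJ)/def2-SVP in the gas phase. The blind forecast of -62.0 kcal/mol for the reaction energy in electronic energy between the separate, relaxed molecules of the two sides at ωB97M-V/def2-TZVP//B3LYP-D3(BJ)/def2-SVP in the gas phase proved 8.1 kcal/mol too high.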